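`CC(C)(C#N)[S:2]C.C[C:6](=[O:1])[O:3][OH:7]`

In the sulfide, S2 carries a methyl group and a tertiary carbon, and that carbon bears two further methyl groups and a cyano group. In the peracid, H7 sits on O7, O7 is bonded to O3, and O3 is bonded to the carbonyl carbon C6, which also holds the doubly bonded O1 and a methyl group. The step as drawn is `CC(C)(C#N)[S:2]C.C[C:6](=[O:1])[O:3][OH:7]>>CC(C)(C#N)[S@@:2](C)=[O:7].C[C:6]([OH:1])=[O:3]`. The step drawn here, read from left to right, is an oxidation of a sulfide or thiophene at sulfur by a peracid. The barrier is computed for the neutral sulfide and the neutral peracid in the gas phase, so it gives no rate, and this step alone does not show how a sulfide compares with its sulfoxide.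

Comparing the two sides of the arrow, S2-O7 and H7-O1 form, while O7-H7 and O7-O3 break. O7 thus passes from the peroxy group to S2, and H7 passes from O7 to O1. In the acid on the right, O3-C6 rises to a double bond and C6-O1 drops to a single bond.

The forecaster reasoned that the cyano group would make the sulfur lone pair less available and so raise the barrier above the complex of the two partners. The forecaster expected O7-O3 to change before H7-O1. It reasoned that negative charge developing on O3 would pull the proton across. The forecaster judged that the proton transfer would end past the transition state. The forecaster concluded that the path would run in two stages through a single saddle. An early transition state was also expected, with the new sulfur-oxygen bond still long at the saddle.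

Here the level is B3LYP-D3(BJ)/def2-SVP in the gas phase, energies are told in electronic energy and a barrier is measured from the complex of the two partners, save where something else is named. By bond order is meant the Wiberg bond order in the IAO basis, by charge the IAO charge. Take the atoms around O7: at 25% of the stretch of the path in which the bonds change, the electronic energy at B3LYP-D3(BJ)/def2-SVP in the gas phase is 12.8 kcal/mol above the complex of the two partners, with S2-O7 at 2.32 Å (bond order 0.26), H7-O1 at 1.70 Å (0.11), O7-H7 at 1.00 Å (0.74), O7-O3 at 1.66 Å (0.70).

Where does the transition state lie? The transition state lies at 41% of the stretch of the path in which the bonds change. How high is the saddle? The calculation gives a barrier of 22.0 kcal/mol at ωB97M-V/def2-TZVP//B3LYP-D3(BJ)/def2-SVP in the gas phase, in electronic energy, above the complex of the two partners. Beside it stands a barrier of 14.5 kcal/mol at B3LYP-D3(BJ)/def2-SVP in the gas phase, in electronic energy, above the complex of the two partners. The blind forecast of 14.0 kcal/mol for the barrier in electronic energy above the complex of the two partners at B3LYP-D3(BJ)/def2-SVP in the gas phase lies 0.5 kcal/mol under the calculated value and counts as a hit. The blind forecast that the transition state would be early holds: the four forming and breaking bonds have made 27% of their change in bond order at the transition state, on average: by that measure (under 40% early, over 60% late) it is early; where it lies on the way, in per cent of the stretch, is another measure.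

The bonds at O7 come next. S2-O7 is further along than O7-H7 at the transition state, and at the transition state, O7-H7 is less advanced than O7-O3.

Do the bonds change together or one after the other? O7-O3 has made half of its change by 43% of the stretch of the path in which the bonds change, and H7-O1 has made half of its change by 86% of that stretch. The blind forecast that O7-O3 would change before H7-O1 along the path holds: along the path O7-O3 changes before H7-O1. For the two bonds to H7, along the path H7-O1 and O7-H7 change together. S2-O7 has made half of its change by 55% of the stretch of the path in which the bonds change, and O7-H7 has made half of its change by 88% of that stretch. Along the path H7-O1 lags behind S2-O7. Turning to the shape of the path, the blind forecast that the path would run in two stages does not hold: the path has a single stage.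

Next come H7 and O1, with O7 beside them: at 73% of the stretch of the path in which the bonds change, the electronic energy at B3LYP-D3(BJ)/def2-SVP in the gas phase is 7.4 kcal/mol above the complex of the two partners, with S2-O7 at 1.83 Å (bond order 0.81), H7-O1 at 1.54 Å (0.23), O7-H7 at 1.07 Å (0.62), O7-O3 at 2.13 Å (0.18). From the point at 73% of that stretch the energy has 47.2 kcal/mol yet to fall to the minimum at the product end of the path. The calculation assigns the step a -39.8 kcal/mol reaction energy at B3LYP-D3(BJ)/def2-SVP in the gas phase, in electronic energy, between the minima at the two ends of the path. A basis as small as def2-SVP describes oxidised sulfur poorly. B3LYP-D3(BJ)/def2-SVP puts this step's reaction energy too high: on the same geometries ωB97M-V/def2-TZVP gives -49.7 kcal/mol.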